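The bonds to break in `C[C:4]1(C)[CH2:5][N:2](c2ccc(C(F)(F)F)cc2)[C:8]1=O>>C[C:4](C)=[CH2:5].O=[C:8]=[N:2]c1ccc(C(F)(F)F)cc1` are C4-C8 and C5-N2, and the bonds to make are the second bonds of C4-C5 and N2-C8, both of them single bonds in the reactant. The step drawn here, read from left to right, is a [2+2] cycloreversion of a beta-lactam to an alkene and an isocyanate. The reactant `C[C:4]1(C)[CH2:5][N:2](c2ccc(C(F)(F)F)cc2)[C:8]1=O` is one molecule with a four-membered ring, running C4, C5, N2, C8 and back to C4. C8 is the carbonyl carbon of this ring amide: it carries the exocyclic oxygen and is bonded to both C4 and N2. N2 is the amide nitrogen, and its third substituent is a phenyl ring with a trifluoromethyl group para to the nitrogen. C4 is a quaternary carbon with two methyl groups beside its two ring bonds. C5 is a methylene carbon linking C4 to N2. The two bonds that break lie opposite each other in the ring, which leaves two separate molecules. In the alkene `C[C:4](C)=[CH2:5]`, what is new is the C4-C5 double bond, with C5 now a methylene end. In the isocyanate `O=[C:8]=[N:2]c1ccc(C(F)(F)F)cc1`, what is new is the N2-C8 double bond: C8 now bears two double bonds, one to N2 and one to oxygen, and N2 bears only C8 and the aryl ring. Gas phase, electronic energies, barriers from the reactant at its lowest located minimum; the geometries come from B3LYP-D3(BJ)/def2-SVP. This step's barrier reads 57.3 kcal/mol at B3LYP-D3(BJ)/def2-SVP and 60.0 kcal/mol at ωB97M-V/def2-TZVP, a move by +2.7 kcal/mol. Over 46 steps of the class, computed alike, that change has a median of +2.3 kcal/mol; its middle eight tenths run from +1.4 kcal/mol to +4.7 kcal/mol: this step lies inside that span. The steps scatter around the class's median move, +2.3 kcal/mol, by more than its size, so mind the allowance first; on a next step computed alike the B3LYP-D3(BJ)/def2-SVP barrier and the class's median together estimate the barrier that ωB97M-V/def2-TZVP would give, allowance 2.4 kcal/mol: of the steps counted, eight of ten or more bear that out. Left as it stands, this step's 57.3 kcal/mol at B3LYP-D3(BJ)/def2-SVP lies 2.7 kcal/mol from its barrier at ωB97M-V/def2-TZVP; adding the median gives 59.6 kcal/mol and leaves 0.4 kcal/mol: within the allowance. This step does not belong to the 46 steps counted.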